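The ring to watch is the one the reacting atoms form at the saddle point of `[CH2:9]=[CH:8][CH:4]=[CH2:5].FC(F)[CH:1]=[O:6]>>FC(F)[C@@H:1]1[CH2:9][CH:8]=[CH:4][CH2:5][O:6]1`: six atoms, running through C9, C8, C4, C5, O6 and C1. This saddle point is the endo one, with the difluoromethyl group as the reference group. As drawn, from left to right, this step is a hetero-Diels-Alder reaction of a diene with a heterodienophile.

Before any number, what does the drawing itself settle? In the diene `[CH2:9]=[CH:8][CH:4]=[CH2:5]` the end carbons are C9 and C5. In the aldehyde `[O:6]=[CH:1]C(F)F` the carbon C1 bears the difluoromethyl group and is double-bonded to O6. Two bonds form, C9-C1 and C5-O6, giving the product `FC(F)[C@@H:1]1[CH2:9][CH:8]=[CH:4][CH2:5][O:6]1`. C8-C4 rises to a double bond, and C9-C8, C4-C5 and C1-O6 each drop to a single bond.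

A sceptic next asks where the structures come from. The saddle point and the minima on both sides were optimised at B3LYP-D3(BJ)/def2-SVP, and every other level named below is a single point on those structures. How high is the barrier, then, and how far does that number differ from level to level? What follows is electronic energy at B3LYP-D3(BJ)/def2-SVP in the gas phase, with each barrier counted from the separated molecules, wherever nothing else is named. The step carries a barrier of 13.8 kcal/mol above the separated molecules, in electronic energy at B3LYP-D3(BJ)/def2-SVP in the gas phase. Its energy balance is a reaction energy that comes to -33.9 kcal/mol between the separate, relaxed molecules of the two sides, in electronic energy at B3LYP-D3(BJ)/def2-SVP in the gas phase.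

What happens if the functional stays and the basis set is exchanged? The single point at B3LYP-D3(BJ)/6-31G(d) brings a barrier of 12.9 kcal/mol above the separated molecules, in electronic energy at B3LYP-D3(BJ)/6-31G(d)//B3LYP-D3(BJ)/def2-SVP in the gas phase. Beside it stands a reaction energy that comes to -33.8 kcal/mol between the separate, relaxed molecules of the two sides, in electronic energy at B3LYP-D3(BJ)/6-31G(d)//B3LYP-D3(BJ)/def2-SVP in the gas phase. In terms of the shift, from B3LYP-D3(BJ)/def2-SVP to B3LYP-D3(BJ)/6-31G(d)//B3LYP-D3(BJ)/def2-SVP the barrier, counted from the separated molecules, moves by 0.9 kcal/mol: the two values count as about the same; both barriers are in electronic energy in the gas phase.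

What of another functional? PBE0-D3(BJ)/def2-TZVP brings a barrier of 14.6 kcal/mol above the separated molecules, in electronic energy at PBE0-D3(BJ)/def2-TZVP//B3LYP-D3(BJ)/def2-SVP in the gas phase. Its balance is a reaction energy that comes to -37.1 kcal/mol between the separate, relaxed molecules of the two sides, in electronic energy at PBE0-D3(BJ)/def2-TZVP//B3LYP-D3(BJ)/def2-SVP in the gas phase. Here the shift is plain: from B3LYP-D3(BJ)/def2-SVP to PBE0-D3(BJ)/def2-TZVP//B3LYP-D3(BJ)/def2-SVP the barrier, counted from the separated molecules, moves by 0.8 kcal/mol: the two values count as about the same; both barriers are in electronic energy in the gas phase.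

The next name to test is M06-2X/6-311+G(d,p). This single point gives a barrier of 17.5 kcal/mol above the separated molecules, in electronic energy at M06-2X/6-311+G(d,p)//B3LYP-D3(BJ)/def2-SVP in the gas phase. With it comes a reaction energy that comes to -36.0 kcal/mol between the separate, relaxed molecules of the two sides, in electronic energy at M06-2X/6-311+G(d,p)//B3LYP-D3(BJ)/def2-SVP in the gas phase. Set against the starting level, from B3LYP-D3(BJ)/def2-SVP to M06-2X/6-311+G(d,p)//B3LYP-D3(BJ)/def2-SVP the barrier, counted from the separated molecules, rises by 3.7 kcal/mol; both barriers are in electronic energy in the gas phase.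

One functional remains, at two basis sets, and each needs its own check. With ωB97X-D/def2-SVP the step has a barrier of 17.1 kcal/mol above the separated molecules, in electronic energy at ωB97X-D/def2-SVP//B3LYP-D3(BJ)/def2-SVP in the gas phase. The balance comes out as a reaction energy that comes to -39.5 kcal/mol between the separate, relaxed molecules of the two sides, in electronic energy at ωB97X-D/def2-SVP//B3LYP-D3(BJ)/def2-SVP in the gas phase. As for the shift, from B3LYP-D3(BJ)/def2-SVP to ωB97X-D/def2-SVP//B3LYP-D3(BJ)/def2-SVP the barrier, counted from the separated molecules, rises by 3.3 kcal/mol; both barriers are in electronic energy in the gas phase.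

And the last entry, ωB97X-D/def2-TZVP? It brings a barrier of 20.7 kcal/mol above the separated molecules, in electronic energy at ωB97X-D/def2-TZVP//B3LYP-D3(BJ)/def2-SVP in the gas phase. Its balance is a reaction energy that comes to -32.5 kcal/mol between the separate, relaxed molecules of the two sides, in electronic energy at ωB97X-D/def2-TZVP//B3LYP-D3(BJ)/def2-SVP in the gas phase. Measured from the starting level, from B3LYP-D3(BJ)/def2-SVP to ωB97X-D/def2-TZVP//B3LYP-D3(BJ)/def2-SVP the barrier, counted from the separated molecules, rises by 6.9 kcal/mol; both barriers are in electronic energy in the gas phase.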